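The bonds that have to break in `CN(C)C(=O)c1ccc(-[c:6]2[n:8][n:7][n:2](C)[n:5]2)o1>>CN(C)C(=O)c1ccc([C:6]#[N+:5][N-:2]C)o1.[N:8]#[N:7]` are C6-N8 and N2-N7, and no two atoms that stand apart in the reactant become bonded. The reactant is a tetrazole, a five-membered ring of four nitrogen atoms and one carbon atom. Its carbon is C6, and from there the ring runs through N8, N7, N2 and N5 back to C6. A methyl group sits on N2, the nitrogen that has N7 and N5 as ring neighbours. C6 bears a furan ring, attached through a carbon next to the furan oxygen. The furan's other carbon next to that oxygen carries a dimethylamide group, whose carbonyl carbon is bonded directly to the furan ring and whose nitrogen holds two methyl groups. The two cuts take the adjacent atoms N7 and N8 out of the ring as one molecule of dinitrogen, in which N7-N8 is a triple bond. The other product, as drawn, is a nitrile imine with an open chain of three atoms: C6 now has a triple bond to N5, N5 carries a formal positive charge, and N2, joined to N5 by a single bond, carries a formal negative charge.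

A card (the numbers of one class's reactions, counted together) of this reaction's class rests on 48 reactions that we have computed ourselves; each is, as drawn, a loss of dinitrogen from a 2-substituted tetrazole to a nitrile imine; all of them start from a 2-methyltetrazole whose position 5 bears a furan-2-yl ring with a group at its own position 5. Energies are electronic energies at ωB97M-V/def2-TZVP//B3LYP-D3(BJ)/def2-SVP in the gas phase; a barrier counts from the minimum at the reactant end of the path. The card's median barrier is 51.4 kcal/mol, and eight of ten of its barriers lie between 50.6 kcal/mol and 52.1 kcal/mol. As an estimate for a member left out, the median of the others has a mean absolute error of 0.5 kcal/mol; for 100% of the members it lies within two kcal/mol. For this reaction the estimate, the median of the other members, is 51.4 kcal/mol. The barrier that the calculation finds for this reaction is 52.0 kcal/mol. Against the card's middle eight tenths this barrier lies at the span's upper edge, within 0.1 kcal/mol of that end. At 0.6 kcal/mol too low, the estimate's miss is about as large as the card's mean error of 0.5 kcal/mol. At the saddle point, C6-N8 measures 1.80 Å to 1.81 Å in eight of ten of the card's reactions, 1.81 Å by the card's estimate and 1.81 Å in the calculation; N2-N7 measures 2.07 Å to 2.13 Å in eight of ten of the card's reactions, 2.10 Å by the card's estimate and 2.12 Å in the calculation.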